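`C/[N:8]=[C:4](\C)[CH-:9][N+:1]#[C:7]c1cccc([N+](=O)[O-])c1`

Here is the reaction, and the bond to make is C7-N8, with none to break as drawn: `C/[N:8]=[C:4](\C)[CH-:9][N+:1]#[C:7]c1cccc([N+](=O)[O-])c1>>C[n:8]1[c:4](C)[cH:9][n:1][c:7]1-c1cccc([N+](=O)[O-])c1`. As drawn, from left to right, this step is a ring closure of a C-imidoyl nitrile ylide to an imidazole.

What is the reactant? You can read it as an open chain that runs from N8 through C4, C9 and N1 to C7. N8 carries a methyl group and is drawn with a double bond to C4, which carries a methyl group of its own. C9 bears one hydrogen and a formal negative charge. N1 bears a formal positive charge and is drawn with a triple bond to C7. C7 carries a phenyl ring with a nitro group in the meta position.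

Where does the new bond go? It joins N8 and C7, the two ends of that chain. What happens along the chain as drawn? C4-N8 drops to a single bond. C9-C4 rises to a double bond. C7-N1 drops to a double bond. And the formal charges on C9 and N1? Neither atom has one in the product.

What is the product, then? You now have a five-membered ring of N8, C4, C9, N1 and C7. N8 has three single bonds, to its methyl group, to C4 and to C7. C7 has N8, N1 and the phenyl ring as its neighbours.

Every barrier here is an electronic energy at B3LYP-D3(BJ)/def2-SVP; barriers are heights above the reactant at its lowest located minimum; a solvent model enters by single points alone, on the geometries optimised in the gas phase. The barrier of this step is 1.4 kcal/mol in the gas phase, 1.8 kcal/mol in a conductor-like polarizable continuum model of toluene; that makes a shift of +0.4 kcal/mol. Looking at all 64 counted steps of this class, the median of the shifts is +0.5 kcal/mol, and +0.2 kcal/mol to +0.8 kcal/mol is the span of eight in ten; this step is one of the counted; it lies within that span. For a further step that belongs to this class, the barrier in the gas phase plus 0.5 kcal/mol serves as the estimate of the one in the conductor-like model of toluene, in most cases within 0.3 kcal/mol, the farthest that the span runs from its median; the margin is as wide as the shift scatters in the class and says nothing of a model's accuracy; more than half of the median shift is margin here (0.3 kcal/mol of 0.5 kcal/mol): the direction carries to a further step, the size much less so. Worked through for this step, 1.4 kcal/mol plus 0.5 kcal/mol equals 1.9 kcal/mol, while the conductor-like model of toluene gives 1.8 kcal/mol, so that 0.1 kcal/mol lies between the two, inside the margin; without the 0.5 kcal/mol of the rule the gap is 0.4 kcal/mol.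

How often such an estimate holds was counted on some computed cases of the class; for further cases it may hold less often.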